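The forecaster could see the drawn structures, the list of bonds that change, the level of theory and the medium; it could see no energy, no length and no bond order from the calculation. The structures say this. The reactant `CCOC[CH2:4][OH:7]` carries a hydroxyl group on C4, and C4 also bears the hydrogen H4. The products are the aldehyde `CCOC[CH:4]=[O:7]` and dihydrogen, `[H][H]`. To get from one side to the other, C4-H4 breaks, O7-H7 breaks and H4-H7 forms, while C4-O7 rises to a double bond. The ethoxy group is attached to the carbon next to C4 and takes no part in any of these changes. The reacting atoms C4, H4, H7 and O7 form a ring of four atoms at the transition state.

From this picture the forecaster reasoned toward a barrier. It reasoned that two hydrogens moving across so small a ring would overlap poorly with each other. It thought that two strong bonds would have to give way while the new bond between the hydrogens and the carbonyl group were still incomplete, so the step should be costly. The forecaster judged that the ether oxygen would not be conjugated with the growing carbonyl group and should alter the cost only slightly relative to a simple primary alcohol. It assumed that the alkyl chain would steady a partly polarised transition state a little. The barrier was expected to lie where gas-phase molecular eliminations of this kind usually lie.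

For the geometry, the forecaster pictured a bond from carbon to hydrogen stretched considerably beyond its normal length. The bond between the two hydrogens was expected to be fairly short already, yet somewhat longer than in free dihydrogen. The forecaster argued that the forming bond and the breaking bonds would be far along while the carbonyl group would be only partly built, so the transition state should sit in the middle of the path.

The geometry comes before the energies. At the start, the optimised structure has a C4-H4 distance of 1.11 Å at the reactant end of the path and an O7-H7 distance of 0.97 Å. At the saddle point the bond from carbon to the departing hydrogen shows a C4-H4 distance of 1.49 Å at the transition state. For this bond, the forecast of 1.48 Å for C4-H4 came out 0.01 Å too short, which counts as a hit. The other breaking bond has an O7-H7 distance of 1.38 Å. Between the two hydrogens the calculation finds an H4-H7 distance of 1.02 Å, to be set beside an H4-H7 distance of 0.76 Å at the product end of the path. The blind forecast of 0.98 Å for H4-H7 at the transition state came out 0.04 Å too short, which counts as a hit. The saddle point has a single imaginary frequency of 2190i cm-1; of the stretching of the three forming and breaking bonds in the imaginary mode, O7-H7 makes up 44%, and of the stretching of the three forming and breaking bonds in the imaginary mode, H4-H7 makes up 43%.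

How far has each bond come at this point? A convention is needed here: charges are IAO charges and bond orders are Wiberg bond orders in the IAO basis, at B3LYP-D3(BJ)/def2-SVP. For the hydroxyl bond, O7-H7 has made 80% of its change in bond order at the transition state. On the carbon side, C4-H4 has made 61% of its change in bond order. For the new bond, H4-H7 has made 27% of its change in bond order. By this measure, the forming bond is less far along than the forecaster expected. The carbonyl bond shows a bond order of 1.16 for C4-O7. Over the set, the three forming and breaking bonds have made 56% of their change in bond order on average. On the place of the saddle point along the path: the blind forecast that the transition state would be central holds: the transition state is central. The charges can be followed on the two hydrogens. H4 carries a charge of 0.10 e on H4 at the reactant end of the path and a charge of -0.06 e on H4 at the transition state. H7 carries a charge of 0.33 e on H7 at the reactant end of the path and a charge of 0.36 e on H7 at the transition state.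

The energies remain, and they too need a convention: unless something else is named, an energy here is an electronic energy at ωB97M-V/def2-TZVP on geometries from B3LYP-D3(BJ)/def2-SVP in the gas phase, and a barrier is counted from the minimum at the reactant end of the path. The two ends of the path are separated by a 23.7 kcal/mol reaction energy in electronic energy between the minima at the two ends of the path at ωB97M-V/def2-TZVP//B3LYP-D3(BJ)/def2-SVP in the gas phase. The geometry level itself yields a barrier of 89.8 kcal/mol in electronic energy above the minimum at the reactant end of the path at B3LYP-D3(BJ)/def2-SVP in the gas phase. A second functional on the same structures yields a barrier of 93.3 kcal/mol in electronic energy above the minimum at the reactant end of the path at M06-2X/def2-TZVP//B3LYP-D3(BJ)/def2-SVP in the gas phase. The climb to the four-membered saddle point then comes out as a barrier of 91.8 kcal/mol in electronic energy above the minimum at the reactant end of the path at ωB97M-V/def2-TZVP//B3LYP-D3(BJ)/def2-SVP in the gas phase. As to this height, the blind forecast of 87.0 kcal/mol for the barrier in electronic energy above the minimum at the reactant end of the path at ωB97M-V/def2-TZVP//B3LYP-D3(BJ)/def2-SVP in the gas phase came out 4.8 kcal/mol too low.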